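Which bonds change in the step `C[C:3](=O)[C@@:2]1(C)[CH:6]=[CH:5][C:9](c2ccc(C#N)cc2)=[CH:7]1>>C[C:3](=O)[C@H:7]1[C:2](C)=[CH:6][CH:5]=[C:9]1c1ccc(C#N)cc1`, and what does its barrier come to?

C3-C7 has to form and C3-C2 has to break. As drawn, from left to right, this step is a [1,5]-sigmatropic shift of an acyl group around a cyclopentadiene ring.

The reactant is a cyclopentadiene, a five-membered carbon ring that runs C2, C6, C5, C9, C7 and back to C2. C2 is its saturated ring atom and a stereocentre. It bears a methyl group and an acetyl group, whose carbonyl carbon is C3, and its ring neighbours are C6 and C7. The diene of the reactant runs C6, C5, C9, C7, with double bonds C5-C6 and C7-C9. C6, C5 and C7 each carry one hydrogen. C9, an inner carbon of this diene, carries a para-cyanophenyl ring and no hydrogen.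

The acetyl group passes from C2 to its ring neighbour C7, and C3 keeps its methyl group and its oxygen throughout. The ring bond between C2 and C7 stays single in both structures. Around the rest of the ring, C2-C6 rises to a double bond and C9-C5 rises to a double bond, while C7-C9 drops to a single bond and C5-C6 drops to a single bond.

The product is an isomer of the reactant and again a cyclopentadiene. Its saturated ring atom and stereocentre is now C7, which bears the acetyl group and a hydrogen. Its new diene runs C2, C6, C5, C9, with the methyl group at one end and the para-cyanophenyl ring at the other.

Electronic energies in the gas phase, barriers from the reactant at its lowest located minimum; both levels on geometries from B3LYP-D3(BJ)/def2-SVP. At M06-2X/def2-TZVP this step's barrier is 18.2 kcal/mol, at ωB97M-V/def2-TZVP 20.2 kcal/mol: a move by +2.0 kcal/mol. Over 136 steps of the class, computed alike, that change has a median of +1.6 kcal/mol; its middle eight tenths run from +1.2 kcal/mol to +1.9 kcal/mol: this step lies over the upper end of that span. The barrier at M06-2X/def2-TZVP with the class's median added came within 0.4 kcal/mol of the barrier at ωB97M-V/def2-TZVP in eight of ten or more of these steps: allow for as much on a next step of the class. This step's own sum, 19.8 kcal/mol, misses its barrier at ωB97M-V/def2-TZVP by 0.4 kcal/mol: within the allowance; the allowance is the longer of the span's two sides, so a step beyond the span's nearer end can still lie within the allowance; taken as it is, the barrier at M06-2X/def2-TZVP misses that at ωB97M-V/def2-TZVP by 2.0 kcal/mol; this step is itself among the 136 steps counted.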